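`CC(C)(C)O[C:8](=[CH2:3])[CH2:1][Se@@:9](C)=[O:7]>>CC(C)(C)O[C:8]([CH2:3][O:7][Se:9]C)=[CH2:1]`

`C[Se@:9]([CH2:1][C:8](c1ccc([N+](=O)[O-])cc1)=[CH2:3])=[O:7]>>C[Se:9][O:7][CH2:3][C:8](c1ccc([N+](=O)[O-])cc1)=[CH2:1]`

The pair shown is made of two reactions of a single class: each time, from left to right as drawn, a [2,3]-sigmatropic rearrangement of an allylic sulfoxide or selenoxide (the Mislow-Evans type).

Same in both reactions: a selenium atom, Se9, carrying one methyl group and the oxygen O7, plus a three-carbon chain C1, C8, C3 whose end C1 is tied to Se9. On the left-hand side of the tert-butoxy member and of the 4-nitrophenyl member alike, the molecule is an allylic selenoxide: O7 is double-bonded to Se9, C1 is a methylene group on selenium, and C3 is a terminal methylene double-bonded to C8. On the right-hand side, O7 stands between Se9 and C3, and C1 is the terminal methylene.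

Bond changes, told once for both. C3-O7 forms, a new bond. C1-Se9 breaks. C3-C8 drops to a single bond, C8-C1 rises to a double bond, and Se9-O7 drops to a single bond.

The one changed group is the substituent on C8. In the tert-butoxy member it is a tert-butoxy group, attached to C8 through its oxygen. In the 4-nitrophenyl member it is a 4-nitrophenyl group, attached to C8 through a ring carbon, with the nitro group at the opposite ring position. On both sides of each reaction, the group stands directly on C8, an atom whose bonds change, and C8 is bonded to both C1 and C3.

Which member has the lower, that is the more negative, reaction energy is said only for differences above 1.0 kcal/mol; gas phase and electronic energy are common to the four reaction energies; the same structures, those optimised at B3LYP-D3(BJ)/def2-SVP, are used at both levels; one definition serves both members: right-hand side less left-hand side, taken between the reactant and the product, each at its lowest located minimum.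

At B3LYP-D3(BJ)/def2-SVP, -16.8 kcal/mol is computed as the reaction energy of the tert-butoxy member, -19.6 kcal/mol as that of the 4-nitrophenyl member: a difference of 2.8 kcal/mol, and the 4-nitrophenyl member lies lower.

For the reaction energy at B3LYP-D3(BJ)/def2-TZVP the calculation returns -10.1 kcal/mol for the tert-butoxy member and -12.4 kcal/mol for the 4-nitrophenyl member: a difference of 2.3 kcal/mol, and the 4-nitrophenyl member lies lower.

Subtracting the tert-butoxy member's reaction energy from the 4-nitrophenyl member's gives the energy of a formal exchange: the 4-nitrophenyl member's reaction forwards, the tert-butoxy member's backwards.

Putting B3LYP-D3(BJ)/def2-TZVP in place of B3LYP-D3(BJ)/def2-SVP shifts the tert-butoxy member's reaction energy by +6.7 kcal/mol and the 4-nitrophenyl member's by +7.2 kcal/mol; the difference between the two changes by 0.5 kcal/mol, from -2.8 kcal/mol to -2.3 kcal/mol.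

The count for this class covers 155 pairs built from 130 reactions: a pair's difference changes by a median of 0.5 kcal/mol, against 11.9 kcal/mol for a reaction energy alone, both as sizes; in eight pairs out of ten the change is 1.0 kcal/mol or less; of 103 pairs with a lower member at B3LYP-D3(BJ)/def2-SVP, that member is still the lower at B3LYP-D3(BJ)/def2-TZVP in 83, the other one in 1, and the call is too close in 19; this pair was itself counted for the class.

On a further pair from this class, no correction is applied: the difference at B3LYP-D3(BJ)/def2-SVP is taken over at B3LYP-D3(BJ)/def2-TZVP, and eight times out of ten that misses by 1.0 kcal/mol or less; in 83 of the 103 ranked pairs the lower member stays the same; one reaction energy alone shifts by 11.9 kcal/mol in the median, at least double the 0.5 kcal/mol of a difference; the accuracy of either level is not what these counts test.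

In this pair the difference changes by 0.5 kcal/mol, within the rule's 1.0 kcal/mol; and the 4-nitrophenyl member keeps the lower reaction energy from B3LYP-D3(BJ)/def2-SVP to B3LYP-D3(BJ)/def2-TZVP.

How often such an estimate holds was counted on some computed cases of the class; for further cases it may hold less often.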